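`C[C:1]([CH3:4])=[C:10](C)[CH-:3][N+:5]#[C:6]C1OCCO1`

One bond has to be made here, H4-C6, and one has to be broken, H4-C4: `C[C:1]([CH3:4])=[C:10](C)[CH-:3][N+:5]#[C:6]C1OCCO1>>C[C:1](=[CH2:4])/[C:10](C)=[CH:3]\[N:5]=[CH:6]\C1OCCO1`. The step drawn here, read from left to right, is a [1,6] shift of hydrogen from a methyl group, cis to the dipole on the far carbon of the vinyl group, to the nitrile carbon of a C-vinyl nitrile ylide, giving a 2-azatriene.

Read the drawing with me. H4 starts on C4, a methyl carbon attached to C1, and C1 is double-bonded to C10. From C10 you walk to C3, which carries the formal minus charge, then to N5, which carries the formal plus charge, and on to C6, which also bears a five-membered ring with two oxygen atoms. What does the chain look like in the product? C4-C1 rises to a double bond, C1-C10 drops to a single bond, C10-C3 rises to a double bond and N5-C6 drops from a triple to a double bond. The product carries no formal charges.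

Two questions stand open. How high is the barrier to carrying H4 across from C4 to C6? And how far does that number differ from one level to another?

What are the numbers built on? The saddle point and the minima on both sides were optimised at B3LYP-D3(BJ)/def2-SVP, and every other level here is a single point on those geometries. Here the level is B3LYP-D3(BJ)/def2-SVP in the gas phase, energies are told in electronic energy and a barrier is measured from the reactant at its lowest located minimum, save where something else is named. The level of the optimisation itself yields a 13.2 kcal/mol barrier at B3LYP-D3(BJ)/def2-SVP in the gas phase, in electronic energy, above the reactant at its lowest located minimum. The first single point gives a 14.9 kcal/mol barrier at M06-2X/6-31G(d)//B3LYP-D3(BJ)/def2-SVP in the gas phase, in electronic energy, above the reactant at its lowest located minimum. Keep the functional, change the basis set, and you have a 16.6 kcal/mol barrier at M06-2X/def2-TZVP//B3LYP-D3(BJ)/def2-SVP in the gas phase, in electronic energy, above the reactant at its lowest located minimum. Now keep that basis set and change the functional: the result is a 15.9 kcal/mol barrier at ωB97M-V/def2-TZVP//B3LYP-D3(BJ)/def2-SVP in the gas phase, in electronic energy, above the reactant at its lowest located minimum. The remaining level, on the same basis set, has a 14.8 kcal/mol barrier at ωB97X-D/def2-TZVP//B3LYP-D3(BJ)/def2-SVP in the gas phase, in electronic energy, above the reactant at its lowest located minimum.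

Where does the product stand against the reactant? The level of the optimisation yields a reaction energy of -21.1 kcal/mol at B3LYP-D3(BJ)/def2-SVP in the gas phase, in electronic energy, between the reactant and the product, each at its lowest located minimum. The first single point gives a reaction energy of -24.5 kcal/mol at M06-2X/6-31G(d)//B3LYP-D3(BJ)/def2-SVP in the gas phase, in electronic energy, between the reactant and the product, each at its lowest located minimum. With the basis set changed, you read a reaction energy of -24.3 kcal/mol at M06-2X/def2-TZVP//B3LYP-D3(BJ)/def2-SVP in the gas phase, in electronic energy, between the reactant and the product, each at its lowest located minimum. The next functional on that basis set has a reaction energy of -25.4 kcal/mol at ωB97M-V/def2-TZVP//B3LYP-D3(BJ)/def2-SVP in the gas phase, in electronic energy, between the reactant and the product, each at its lowest located minimum. The remaining level brings a reaction energy of -23.8 kcal/mol at ωB97X-D/def2-TZVP//B3LYP-D3(BJ)/def2-SVP in the gas phase, in electronic energy, between the reactant and the product, each at its lowest located minimum.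

Back to the barrier, then, and to the second question. Which way does each single point lie from the level of the optimisation, and by how much? Take the four in the same order. For the first, from B3LYP-D3(BJ)/def2-SVP to M06-2X/6-31G(d)//B3LYP-D3(BJ)/def2-SVP the barrier, counted from the reactant at its lowest located minimum, rises by 1.7 kcal/mol; both barriers are in electronic energy in the gas phase. For the second, from B3LYP-D3(BJ)/def2-SVP to M06-2X/def2-TZVP//B3LYP-D3(BJ)/def2-SVP the barrier, counted from the reactant at its lowest located minimum, rises by 3.4 kcal/mol; both barriers are in electronic energy in the gas phase. For the third, from B3LYP-D3(BJ)/def2-SVP to ωB97M-V/def2-TZVP//B3LYP-D3(BJ)/def2-SVP the barrier, counted from the reactant at its lowest located minimum, rises by 2.7 kcal/mol; both barriers are in electronic energy in the gas phase. For the fourth, from B3LYP-D3(BJ)/def2-SVP to ωB97X-D/def2-TZVP//B3LYP-D3(BJ)/def2-SVP the barrier, counted from the reactant at its lowest located minimum, rises by 1.6 kcal/mol; both barriers are in electronic energy in the gas phase.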